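`O=Cc1ccc[n:3][c:1]1[N:9]=[N+:4]=[N-:8]`

Note to self, reading the drawing: the azide group stands on ring carbon C1, the ring nitrogen N3 is the neighbour of C1 on one side, and the ring carbon on its other side carries a formyl group. The step as drawn: `O=Cc1ccc[n:3][c:1]1[N:9]=[N+:4]=[N-:8]>>O=Cc1ccc[n:3]2[n:8][n:4][n:9][c:1]12`. As drawn, from left to right, this step is an azide-tetrazole ring closure.

The reactant is a pyridine ring of six atoms, with N3 as its one nitrogen and two substituents on adjacent carbons. The three remaining ring carbons bear hydrogen and nothing else. N3 bears no group at all, just its two ring neighbours. The azide group is a chain of three nitrogens, drawn with two double bonds. N9 is the chain atom bonded to C1. N4 is the middle atom, with a formal positive charge. N8 is the terminal atom, with a formal negative charge.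

One bond forms in this step: N3-N8, between the ring nitrogen and the terminal azide nitrogen. As drawn, no bond breaks. C1-N9, a single bond in the reactant, gains double-bond character. N4-N8 and N4-N9 each join the same two atoms on both sides of the arrow, drawn double in the azide and drawn as a ring bond in the product.

What is new in the product is a ring of five atoms, C1, N3, N8, N4 and N9, four of them nitrogen, fused to the six-membered ring through C1 and N3. N3 now bears three ring bonds, N8 has N3 and N4 as its neighbours, and the formal charges are gone. The formyl group is the same as drawn on both sides.

Both barriers are electronic energies in the gas phase, counted from the reactant at its lowest located minimum, on geometries from B3LYP-D3(BJ)/def2-SVP. -0.5 kcal/mol: by so much this step's barrier moves from B3LYP/def2-SVP, 20.9 kcal/mol, to B3LYP-D3(BJ)/def2-SVP, 20.4 kcal/mol. Eight of ten of the 355 steps of its class computed alike show a move between -1.0 kcal/mol and -0.5 kcal/mol, with a median of -0.6 kcal/mol: this step lies at the upper edge of that span. A next step of this class computed alike: its barrier at B3LYP/def2-SVP plus the class's median, give or take 0.4 kcal/mol, is what to expect at B3LYP-D3(BJ)/def2-SVP: it held in eight of ten or more of these steps. Tried on this step: 20.3 kcal/mol expected, 20.4 kcal/mol found at B3LYP-D3(BJ)/def2-SVP: off by 0.1 kcal/mol, inside the allowance.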